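`C#CC[CH2:8][NH:3][CH:6]=[O:1]`

Two bonds at C8 have to change in `C#CC[CH2:8][NH:3][CH:6]=[O:1]>>[H]/[N:3]=[CH:6]/[O:1][CH2:8]CC#C`. O1-C8 forms. N3-C8 breaks. In this step, as in every member of its class, a carbon-oxygen bond forms, a carbon-nitrogen bond breaks, a carbon-nitrogen single bond becomes a double bond and a carbon-oxygen double bond becomes a single bond; the members are steps that start from one molecule, all from two public data sets and recomputed here. The sorting looks at the changing bonds and at which of them share an atom, at nothing beyond in the molecule; the members hold up to 10 non-hydrogen atoms. The reactant `C#CC[CH2:8][NH:3][CH:6]=[O:1]` is a secondary formamide. N3 bears one hydrogen and joins the formyl carbon C6 to the methylene carbon C8. C6 carries one hydrogen and, as drawn, a double bond to O1, the sole neighbour of that oxygen. C8 bears two hydrogens and a second methylene group, which leads on to a terminal alkyne. This four-carbon chain is the group that passes from N3 to O1, and C8 is its point of attachment on both sides of the arrow. In the same step C6-N3 rises to a double bond and O1-C6 drops to a single bond. At the saddle point the reacting atoms O1, C6, N3 and C8 form a ring of four atoms. The product `[H]/[N:3]=[CH:6]/[O:1][CH2:8]CC#C`, an isomer of the reactant, is an imidate: O1 now links C6 to C8, and N3 bears its hydrogen and the double bond to C6. Gas phase, electronic energies, barriers from the minimum at the reactant end of the path; the geometries come from B3LYP-D3(BJ)/def2-SVP. -3.6 kcal/mol: by so much this step's barrier moves from M06-2X/def2-TZVP, 78.5 kcal/mol, to ωB97M-V/def2-TZVP, 74.9 kcal/mol. Eight of ten of the 122 steps of its class computed alike show a move between -3.6 kcal/mol and -1.6 kcal/mol, with a median of -2.3 kcal/mol: this step lies at the lower edge of that span. For a next step of this class computed alike, add the class's median to its barrier at M06-2X/def2-TZVP and allow 1.3 kcal/mol either way for the barrier at ωB97M-V/def2-TZVP: of the steps counted, eight of ten or more bear that out. Taken as it is, this step's barrier at M06-2X/def2-TZVP misses the one at ωB97M-V/def2-TZVP by 3.6 kcal/mol; adding the median gives 76.2 kcal/mol and leaves 1.3 kcal/mol: within the allowance. This step is one of the 122 steps counted.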